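Study notes, one step. The forecaster saw the structures, the bonds that change, the level, the medium and the question; it saw no number from the calculation, neither an energy nor a length. So start where it started, with the drawing.

The step as drawn: `C[BH-:8](C)/[O+:7]=[CH:6]/Cc1cccc(C#N)c1>>C[B:8](C)[O:7][CH2:6]Cc1cccc(C#N)c1`.

The step drawn here, read from left to right, is a hydride shift from boron to carbon in the Lewis adduct of a borane and a carbonyl compound.

Reading the left side: O7 is joined to B8 by a single bond and to C6 by a double bond, with a formal plus on O7 and a formal minus on B8. B8 also carries two methyl groups and H8. C6 carries one hydrogen of its own and a methylene group, and that methylene links to a benzene ring with a cyano group meta to the chain. On the right side, the former H8 sits on C6, B8 is three-coordinate and neutral, and O7 is neutral with two single bonds. So H8-C6 forms, B8-H8 breaks, and C6-O7 drops to a single bond.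

From these structures the forecaster reasoned toward a barrier. The forecaster argued that C6 should act as a cationic acceptor held right next to a hydridic donor. The forecaster reasoned that the two methyl groups on B8 would push electron density onto H8 and make it more willing to leave. The cyano group was thought to be too remote for more than a slight effect on C6. The methylene and the ring should be spectators. The only cost should be bending the boron-hydrogen bond toward C6 and rehybridizing C6 from planar to tetrahedral. The forecaster judged the barrier from that cost alone.

The forecaster expected a strongly downhill step, since the product should be neutral with the charges cancelled and a strong boron-oxygen bond in place. The forecaster concluded that so downhill a step should have an early transition state. Two lengths should go with that picture: B8-H8 stretched only a little from its rest length, and H8-C6 still long.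

Now to the calculation, and the energy comes first. What follows is free energy (harmonic, 1 M) at ωB97M-V/def2-TZVP on geometries from B3LYP-D3(BJ)/def2-SVP in the gas phase wherever nothing else is named, with each barrier counted from the minimum at the reactant end of the path. Across the whole step the calculation puts a reaction energy of -48.5 kcal/mol in free energy (harmonic, 1 M) between the minima at the two ends of the path at ωB97M-V/def2-TZVP//B3LYP-D3(BJ)/def2-SVP in the gas phase.

How high is the pass between the two ends? The path has a single stage, and the saddle point on it has a single imaginary frequency of 254i cm-1. The barrier in free energy (harmonic, 1 M) above the minimum at the reactant end of the path in the gas phase, always with the saddle point and the minima on both sides as optimised at B3LYP-D3(BJ)/def2-SVP, comes to 9.8 kcal/mol at B3LYP-D3(BJ)/def2-SVP, 9.1 kcal/mol at B3LYP-D3(BJ)/def2-TZVP, 9.1 kcal/mol at M06-2X/6-311+G(d,p), 10.0 kcal/mol at ωB97X-D/def2-SVP and 9.0 kcal/mol at ωB97M-V/def2-TZVP. The blind forecast of 9.0 kcal/mol for the barrier in free energy (harmonic, 1 M) above the minimum at the reactant end of the path at ωB97M-V/def2-TZVP//B3LYP-D3(BJ)/def2-SVP in the gas phase was exactly right, which counts as a hit.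

Now the geometry, bond by bond, with the breaking bond taken up here. The optimised structures give B8-H8 measuring 1.23 Å at the reactant end of the path and B8-H8 measuring 1.25 Å at the transition state. The forecast of 1.38 Å for B8-H8 was 0.13 Å too long.

The forming bond comes up next. Here the computed path has H8-C6 measuring 1.10 Å at the product end of the path and H8-C6 measuring 1.91 Å at the transition state. The forecast of 1.45 Å for H8-C6 was 0.46 Å too short.

Which bond carries the motion over the saddle point? H8-C6 makes up 97% of the stretching of the two forming and breaking bonds in the imaginary mode, and B8-H8 makes up 3% of the stretching of the two forming and breaking bonds in the imaginary mode.

Charges are IAO charges and bond orders are Wiberg bond orders in the IAO basis, at B3LYP-D3(BJ)/def2-SVP. I want the charges of the atoms around the moving hydrogen, at both points of the path. The charges begin with B8 with a charge of 0.09 e at the reactant end of the path, H8 with a charge of -0.07 e and C6 with a charge of 0.29 e. Next to these stand B8 with a charge of 0.17 e at the transition state, H8 with a charge of -0.01 e and C6 with a charge of 0.31 e.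

Bond orders now. The two bonds to H8 stand at a bond order of 0.10 for H8-C6 and a bond order of 0.79 for B8-H8. Around O7 the structure has a bond order of 1.54 for C6-O7 and a bond order of 0.37 for B8-O7.

How far along is all this? H8-C6 has made 10% of its change in bond order, and B8-H8 has made 16% of its change in bond order. The two forming and breaking bonds have made 13% of their change in bond order on average. The blind forecast that the transition state would be early holds: the saddle point is early.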